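The bonds to make and the bonds to break, named by their atom labels, can be read straight off the drawn reaction: `Cl[C:6]#[N+:9][O-:7].CC(C)C(=O)[CH:1]=[CH2:4]>>CC(C)C(=O)[C@@H:1]1[O:7][N:9]=[C:6](Cl)[CH2:4]1`. The step drawn here, read from left to right, is a 1,3-dipolar cycloaddition of a nitrile oxide to an alkene.

Two bonds form: C6-C4 and O7-C1. Nothing breaks outright. C6-N9, a triple bond as drawn, becomes a double bond, and C4-C1, the alkene double bond, drops to a single bond.

The first molecule, `[O-:7][N+:9]#[C:6]Cl`, is a nitrile oxide built on the chain C6, N9, O7. Chlorine is the one substituent on C6, which carries no hydrogen. N9 bears the formal positive charge and O7 the formal negative charge.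

The second molecule, `[CH2:4]=[CH:1]C(=O)C(C)C`, is isopropyl vinyl ketone. C1 is the inner alkene carbon: it bears one hydrogen and the carbonyl carbon of the ketone, and the far side of that carbonyl carries the isopropyl group. C4 is the terminal alkene carbon, a methylene end with two hydrogens and no substituent.

The two ends of the nitrile oxide chain meet the two alkene carbons: carbon C6 bonds to the methylene end C4, and oxygen O7 bonds to C1, the carbon that bears the ketone.

The product holds a new ring of five atoms: C1, O7, N9, C6 and C4. The formal charges are gone. C6 now bears chlorine, C4 and a double bond to N9. C1 now bears O7 beside its hydrogen and the ketone side chain, and it is drawn as a stereocentre with one configuration.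

Electronic energies in the gas phase, barriers from the complex of the two partners; both levels on geometries from B3LYP-D3(BJ)/def2-SVP. At B3LYP-D3(BJ)/def2-SVP the saddle point lies 0.1 kcal/mol below the separated molecules and above the complex to which they first bind, 7.8 kcal/mol below them: the barriers here count from that complex. Keep basis-set superposition in mind: with a double-zeta basis, partners that sit close use each other's basis functions, so the complex and the saddle point both come out a few kcal/mol too low relative to the separated molecules. +0.4 kcal/mol: by so much this step's barrier moves from B3LYP-D3(BJ)/def2-SVP, 7.7 kcal/mol, to B3LYP-D3(BJ)/def2-TZVP, 8.1 kcal/mol. The 1,474 steps of its class computed alike show +0.7 kcal/mol in the median for that change, eight of ten between +0.1 kcal/mol and +1.2 kcal/mol: this step lies inside that span. The barrier at B3LYP-D3(BJ)/def2-SVP with the class's median added came within 0.6 kcal/mol of the barrier at B3LYP-D3(BJ)/def2-TZVP in eight of ten or more of these steps: allow for as much on a next step of the class. For this step the sum is 8.4 kcal/mol and the barrier at B3LYP-D3(BJ)/def2-TZVP 8.1 kcal/mol: 0.3 kcal/mol apart, within the allowance; without the median added the miss is 0.4 kcal/mol; this step is one of the 1,474 steps counted.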